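`CCC(=O)[C:8](=[CH2:2])[CH2:9][N+:4](C)(C)[O-:6]>>CCC(=O)[C:8]([CH2:2][O:6][N:4](C)C)=[CH2:9]`

`C[N+:4](C)([CH2:9][C:8](C1CCC1)=[CH2:2])[O-:6]>>C[N:4](C)[O:6][CH2:2][C:8](C1CCC1)=[CH2:9]`

Read from left to right, both reactions drawn here are of one class: each is a [2,3]-Meisenheimer rearrangement of an allylic amine oxide.

The two structures differ at one position: the group on C8 is a propanoyl group in the propanoyl member and a cyclobutyl group in the cyclobutyl member. All other atoms of the two reactants are the same. In each reactant, N4 bears two methyl groups, the formally negative oxygen O6 and the allylic carbon C9, and it carries a formal positive charge. C9 is bonded to C8, and C8 is joined by a double bond to the terminal methylene carbon C2. In the propanoyl member, the atom attached to C8 is a ketone carbonyl carbon, which also bears an ethyl group. The cyclobutyl group is a saturated four-membered carbon ring. In the cyclobutyl member, one carbon of this ring is attached to C8. In both reactions C2-O6 forms and C9-N4 breaks, while C8-C9 rises to a double bond and C2-C8 drops to a single bond. The varied group sits on C8, an atom that keeps its three neighbours; C8 is next to C2 and to C9, the carbons at which a bond forms or breaks. Each product is a hydroxylamine ether with no formal charges: N4 bears two methyl groups and O6, O6 is bonded to C2, and C9 is the terminal methylene carbon of the double bond.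

One set of geometries, from B3LYP-D3(BJ)/def2-SVP, serves both levels; two barriers that lie 1.0 kcal/mol or less apart count as too close to call; the kind of energy and the medium stay the same throughout: electronic energy, in the gas phase; the two barriers have the same kind of zero: the reactant at its lowest located minimum.

At B3LYP/def2-SVP, the propanoyl member has a barrier of 11.1 kcal/mol and the cyclobutyl member one of 15.2 kcal/mol: the two lie 4.1 kcal/mol apart, and the propanoyl member has the lower barrier.

The propanoyl member's barrier stands at 10.0 kcal/mol and the cyclobutyl member's at 14.7 kcal/mol at B3LYP-D3(BJ)/def2-SVP; the gap is 4.7 kcal/mol, and the lower barrier is the propanoyl member's.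

Going from B3LYP/def2-SVP to B3LYP-D3(BJ)/def2-SVP, the barrier of the propanoyl member moves by -1.1 kcal/mol, that of the cyclobutyl member by -0.5 kcal/mol; the gap, the cyclobutyl member's barrier less the propanoyl member's, goes from +4.1 kcal/mol to +4.7 kcal/mol: a move of 0.6 kcal/mol.

Across 196 counted pairs of 103 reactions in this class, the sizes of the moves have these medians: 0.6 kcal/mol for a barrier, 0.4 kcal/mol for a gap; for eight of ten gaps the move is 0.7 kcal/mol or less; where the gap is called at B3LYP/def2-SVP, in 123 pairs, the order holds at B3LYP-D3(BJ)/def2-SVP in 101, turns in none and is too close to call in 22; the class's count takes in this pair too.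

With a further pair of the class in view, the gap at B3LYP-D3(BJ)/def2-SVP is usually found within 0.7 kcal/mol of the gap at B3LYP/def2-SVP; the barriers themselves move somewhat further: 0.6 kcal/mol in the median against 0.4 kcal/mol, less than twice as far; what is counted is what the change of level does to a pair's gap, not the error of either level.

Here the gap moves by 0.6 kcal/mol, which is within the allowance of 0.7 kcal/mol; the order of the two holds, with the propanoyl member the lower at B3LYP/def2-SVP as at B3LYP-D3(BJ)/def2-SVP.

How often such an estimate holds was counted on some computed cases of the class; for further cases it may hold less often.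

B3LYP-D3(BJ)/def2-SVP puts the barriers too low: on the same geometries ωB97M-V/def2-TZVP gives 17.3 kcal/mol for the propanoyl member and 25.2 kcal/mol for the cyclobutyl member.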